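The one substituent on the ring of `FC(F)[C:8]1=[CH:11][CH2:3][CH:1]=[CH:2][CH2:9]1` is a difluoromethyl group, and it stands on C8, a doubly bonded ring carbon directly next to the methylene carbon C9. The second methylene carbon, C3, lies between C11 and C1, each of which bears one hydrogen and belongs to a double bond. With its labels, the step reads `FC(F)[C:8]1=[CH:11][CH2:3][CH:1]=[CH:2][CH2:9]1>>FC(F)[c:8]1[cH:11][cH:3][cH:1][cH:2][cH:9]1.[H][H]`. As drawn, from left to right, this step is a loss of dihydrogen from a cyclohexa-1,4-diene to an arene.

The drawn ring has six members, in the order C8, C11, C3, C1, C2 and C9. One double bond joins C8 and C11, the other joins C1 and C2, and the methylene carbons C3 and C9 stand opposite each other and separate the two double bonds on both sides. Each methylene carbon bears two hydrogens, and one from each takes part: H3 on C3 and H9 on C9. The C3-H3 bond breaks, the C9-H9 bond breaks, and the new H3-H9 bond forms. The remaining hydrogen on C3 and the remaining hydrogen on C9 stay where they are drawn. The difluoromethyl group keeps both fluorine atoms and its bond to C8. The four ring bonds C3-C11, C3-C1, C8-C9 and C9-C2, single as drawn in the diene, gain double-bond character. The C8-C11 and C1-C2 bonds, double as drawn, become bonds of the same drawn kind as those four in the new benzene ring of `FC(F)[c:8]1[cH:11][cH:3][cH:1][cH:2][cH:9]1`, where C3 and C9 each bear one hydrogen. The second product, `[H][H]`, is dihydrogen made of H3 and H9.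

The geometries come from B3LYP-D3(BJ)/def2-SVP; the barriers, electronic energies in the gas phase, count from the reactant at its lowest located minimum. Between B3LYP/def2-SVP and B3LYP-D3(BJ)/def2-SVP this step's barrier moves by -2.3 kcal/mol: from 50.4 kcal/mol to 48.1 kcal/mol. Eight of ten of the 73 steps of its class computed alike show a move between -2.5 kcal/mol and -1.8 kcal/mol, with a median of -2.3 kcal/mol: this step lies inside that span. In eight of ten or more of these steps the class's median, added to the barrier at B3LYP/def2-SVP, gave the barrier at B3LYP-D3(BJ)/def2-SVP to within 0.5 kcal/mol: on a next step of the class computed alike allow for that much. Tried on this step: 48.1 kcal/mol expected, 48.1 kcal/mol found at B3LYP-D3(BJ)/def2-SVP: off by 0.0 kcal/mol, inside the allowance.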